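The methyl member: `C[N:6]=[N+:5]=[N-:7].c1cc(C[C:9]#[CH:1])co1>>C[n:6]1[n:5][n:7][c:9](Cc2ccoc2)[cH:1]1`

The vinyl member: `C=C[N:6]=[N+:5]=[N-:7].c1cc(C[C:9]#[CH:1])co1>>C=C[n:6]1[n:5][n:7][c:9](Cc2ccoc2)[cH:1]1`

The two reactions drawn here belong to one class: read from left to right, each is a 1,3-dipolar cycloaddition of an azide to an alkyne.

The single change between the two structures lies on N6, the substituted end of the azide: the methyl member has a methyl group there, the vinyl member a vinyl group, attached through one of its carbons. That group sits directly on a reacting atom, one that acquires a new bond in the cycloaddition. The azide is a chain of three nitrogens, N6, N5 and N7, with N5 in the centre carrying the formal positive charge and N7 at the open end carrying the formal negative charge. The partner is the same molecule in both members: a terminal alkyne in which C1 bears a hydrogen and C9 bears a methylene group, and that methylene links the triple bond to a carbon of a furan ring, one atom removed from the ring oxygen. Two bonds form in each reaction, N6-C1 and N7-C9, joining the ends of the azide chain to the two alkyne carbons. No bond breaks: N5 stays linked to N6 and N7, and C9 stays linked to C1. Each product is a triazole, a ring of five atoms running N6, N5, N7, C9, C1. In it N6 carries the methyl or vinyl group, C9 the methylene with its furan ring, and C1 its hydrogen.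

Both levels are asked on one set of geometries, optimised at B3LYP-D3(BJ)/def2-SVP; all barriers here are electronic energies in the gas phase; a barrier means, for both members, the height above the separated molecules; a gap is called only where it is larger than 1.0 kcal/mol. The methyl member comes to a barrier of 21.8 kcal/mol at M06-2X/def2-TZVP, the vinyl member to one of 23.0 kcal/mol; between the two lies a gap of 1.2 kcal/mol, the methyl member being the lower. The barriers at ωB97M-V/def2-TZVP are 19.3 kcal/mol for the methyl member and 20.4 kcal/mol for the vinyl member, a gap of 1.1 kcal/mol with the methyl member as the lower. Going from M06-2X/def2-TZVP to ωB97M-V/def2-TZVP, the barrier of the methyl member moves by -2.5 kcal/mol, that of the vinyl member by -2.6 kcal/mol; taken as the vinyl member's barrier less the methyl member's, the gap is +1.2 kcal/mol at M06-2X/def2-TZVP and +1.1 kcal/mol at ωB97M-V/def2-TZVP, a move of 0.1 kcal/mol. Over 420 counted pairs, made of 327 reactions of this class, the median size of a barrier's move is 2.6 kcal/mol, that of a gap's move 0.1 kcal/mol; 0.3 kcal/mol or less holds for eight of ten gaps; among the 229 pairs with a called gap at M06-2X/def2-TZVP the order is the same at ωB97M-V/def2-TZVP for 217, the other way round for none and too close to call for 12; the count holds this pair too. If a further pair of this class is in question, the gap at M06-2X/def2-TZVP carries over to ωB97M-V/def2-TZVP as it is, within 0.3 kcal/mol in eight cases of ten; a barrier by itself moves by 2.6 kcal/mol in the median, at least twice as far as a gap (0.1 kcal/mol); the 0.3 kcal/mol comes from the spread of the gaps' moves and holds nothing of the error of either level. This pair's gap moves by 0.1 kcal/mol, within the 0.3 kcal/mol that eight of ten keep; the methyl member has the lower barrier at M06-2X/def2-TZVP and at ωB97M-V/def2-TZVP alike: the order holds.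

How often such an estimate holds was counted on some computed cases of the class; for further cases it may hold less often.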